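How high is the barrier for `O=C(N1C[C@@H]([C@H](C1)O)O)/[CH:8]=[CH:9]/c1cscc1.[cH:5]1[cH:4]o[cH:3][cH:1]1>>s1ccc([C@H:9]2[C@H:4]3[CH:5]=[CH:1][C@H:3](O3)[C@@H:8]2C(=O)N2C[C@@H]([C@H](C2)O)O)c1`, and how long are the two new bonds at the transition state?

The forecaster thought at once that the furan would act through C3 and C4 and that C8 and C9 of the alkene would take it up in a single step. The forecaster saw the drawings, the bonds that change, the method and what was asked, and no number. Both new bonds should be partly formed at one transition state.

Now the barrier. The forecaster reasoned that the furan would be a reluctant partner because the step would cost it the stabilisation of its ring. The forecaster argued that the amide carbonyl would be a weak activator because nitrogen donation should reduce its electron demand. The forecaster assumed that the thienyl group on C9 would add to the barrier and that it would lose some conjugation once C9 pyramidalized. All of these factors should raise the barrier. The forecaster thought that dispersion attraction between the stacked partners would count against them, and that the electronic energy would leave out the entropic penalty of bringing them together. The forecaster judged these two sides against each other to arrive at its figure.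

Then the lengths. The forecaster expected a fairly late transition state because the furan would give up its ring stabilisation and because the reaction should not be strongly exothermic. An acceptor alone would favour early bonding at C9, the carbon beta to the carbonyl. The thienyl ring on C9 should hinder approach there and should stabilise developing charge or radical character if C8 bonded first. The amide was thought to be a weak acceptor, so the forecaster judged that this aryl effect would slightly outweigh its polarisation. The forecaster therefore expected C8-C3 to be somewhat shorter than C9-C4.

Look at the drawing once more before any number. In the product, C9-C4 and C8-C3 are new bonds, C8-C9 falls to a single bond, C5-C1 becomes a double bond, and the ring oxygen bridges C3 and C4.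

In kind, the step is a Diels-Alder reaction.

OrbMol v2 (a neural network potential) supplied energies and coordinates. The potential stands in for ωB97M-V/def2-TZVPD. A small network taught on similar steps at the potential's target DFT level corrected geometries and energies alike.

Barriers are counted from the isolated molecules, as gas-phase electronic energy.

For your first question, the calculation arrives at a barrier that comes to 20.4 kcal/mol. The blind forecast of 21.0 kcal/mol for the barrier proved 0.6 kcal/mol too high. A single initial conformer stands behind the barrier.

For the whole step there is a reaction energy that comes to -9.7 kcal/mol between the separate, relaxed molecules of both sides.

Next, the bonds. GFN2-xTB yielded both the charges and the Wiberg bond orders.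

The two new bonds carry C9-C4 with a bond order of 0.38 at the transition state and C8-C3 with a bond order of 0.35. The alkene bond shows C8-C9 with a bond order of 1.40. The furan ring contributes C4-C5 with a bond order of 1.29, C5-C1 with a bond order of 1.56 and C1-C3 with a bond order of 1.30.

For scale, the calculation yields C9-C4 at 1.56 Å at the product end of the path and C8-C3 at 1.57 Å at the end of the path.

That leaves your second question. The saddle point shows C9-C4 at 2.07 Å. The forecast of 2.24 Å for C9-C4 was 0.17 Å too long.

Its partner on the other side of the ring comes in with C8-C3 at 2.14 Å at the transition state. The forecast of 2.16 Å for C8-C3 lay 0.02 Å too long. The guess that C8-C3 would be shorter than C9-C4 did not hold. The carbonyl group on the alkene lies away from the diene (exo), and the other approach is not told here.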